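The forecaster thought first of a ring-forming addition in which a cyclic diene would add across the carbon-carbon double bond of a chlorinated enal. The drawn structures show what has to happen. One molecule is a five-membered ring with two double bonds and a methyl group on one end of the diene. The other is a short chain with an aldehyde group at one end of its double bond and a chlorine at the other. To fix the names, partner A is `C[C:6]1=[CH:2][CH:8]=[CH:1]C1`, which bears C1, C2, C6 and C8, and partner B is `O=C/[CH:7]=[CH:3]/Cl`, which bears C3 and C7. The methyl group stands on C6, the aldehyde group hangs on C7, and the chlorine is on C3. C6-C7 forms and C1-C3 forms, and the product is a bridged bicycle. The reacting atoms make a ring of six at the transition state, in the endo arrangement, with the aldehyde carbonyl group s-cis to the C7-C3 double bond.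

The forecaster reasoned that the methyl group should push up the occupied frontier orbital of the diene, and that the aldehyde group should drain the double bond of the enal. Such a pairing would be a good one in the forecaster's view, so the barrier was expected to be moderate. The forecaster thought that the methyl group and the chlorine would get in the way of the approach, and it reasoned that this should add something to the barrier of an unsubstituted case.

On the two new bonds the forecaster argued for unequal progress. The aldehyde group was thought to polarise the enal so that C3 would carry the larger orbital coefficient and react first, while C7 would hang back. The methyl group on C6 was expected to send electron density toward C1 and also to hamper approach at C6. Both effects should point the same way, the forecaster concluded: the C1-C3 contact would be the short one and the C6-C7 contact the long one. With only one bond partly made, the forecaster inferred that the transition state should look like the reactants, so it should come early.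

Now to the calculation, beginning with geometry. The optimised saddle point has C1-C3 measuring 1.99 Å at the transition state. For this bond, the forecast of 2.14 Å for C1-C3 was 0.15 Å too long, which counts as a hit. At the other end of the diene the same structure shows C6-C7 measuring 2.70 Å. The forecast of 2.50 Å for C6-C7 was 0.20 Å too short. For scale, the finished bonds come out as C6-C7 measuring 1.59 Å at the product end of the path and C1-C3 measuring 1.56 Å.

How much bonding do these distances carry? A word on definitions is needed here: the bond orders are of Wiberg's kind, in the IAO basis and the charges are IAO charges, at B3LYP-D3(BJ)/def2-SVP. By that count, C1-C3 has made 51% of its change in bond order at the transition state, and C6-C7 has made 18% of its change in bond order. The pi bonds of the six-atom ring have moved as well: the analysis assigns a bond order of 1.49 for C6-C2, a bond order of 1.36 for C8-C1 and a bond order of 1.36 for C7-C3. The remaining bond of the diene shows a bond order of 1.38 for C2-C8. As one figure for the two new bonds, on average the two forming bonds stand at 34% of their change in bond order. On the position of the saddle point along the way, the blind forecast that the transition state would be early holds: the transition state is early.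

The frontier orbitals can be looked at next. The computed levels leave a gap of 3.5 eV from the HOMO of partner A to the LUMO of partner B at B3LYP-D3(BJ)/def2-SVP, and the gap from the HOMO of partner B to the LUMO of partner A at B3LYP-D3(BJ)/def2-SVP, 6.8 eV, is larger than the gap from the HOMO of partner A to the LUMO of partner B at B3LYP-D3(BJ)/def2-SVP, 3.5 eV.

What remains is the height of the climb. The convention comes first: barriers are counted from the separated molecules; unless something else is named they are given in electronic energy, in the gas phase, at ωB97M-V/def2-TZVP//B3LYP-D3(BJ)/def2-SVP. The reaction as a whole has a reaction energy of -30.3 kcal/mol in electronic energy between the separate, relaxed molecules of the two sides at ωB97M-V/def2-TZVP//B3LYP-D3(BJ)/def2-SVP in the gas phase. The saddle point stands at a barrier of 12.0 kcal/mol in electronic energy above the separated molecules at ωB97M-V/def2-TZVP//B3LYP-D3(BJ)/def2-SVP in the gas phase. Against that number, the blind forecast of 17.0 kcal/mol for the barrier in electronic energy above the separated molecules at ωB97M-V/def2-TZVP//B3LYP-D3(BJ)/def2-SVP in the gas phase was 5.0 kcal/mol too high.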